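The forecaster thought first of a dipole adding across an alkene to close a pyrrolidine ring in a single event. Let us put the structures on the board before we follow that thought. We write `C/[N+:1]([CH2-:5])=[CH:6]/C#N` on the left and `CN(C)C(=O)[CH:3]=[CH2:9]` on the right, and the ring they give is `CN(C)C(=O)[C@@H:3]1[CH2:5][N:1](C)[C@@H:6](C#N)[CH2:9]1`. For the names we use from here on, partner A is `[CH2-:5]/[N+:1](C)=[CH:6]\C#N`, which bears N1, C5 and C6, and partner B is `[CH2:9]=[CH:3]C(=O)N(C)C`, which bears C3 and C9. Reading the drawing, N1 carries the formal positive charge and a methyl group, C5 is the methylene end with the formal negative charge, and C6 bears the cyano group. On the other molecule C9 is the methylene end of the double bond and C3 is the carbon attached to the dimethylamide carbonyl. C6-C9 forms and C5-C3 forms, and the product as drawn is a five-membered ring.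

Now the reasoning from the structures alone. The forecaster reasoned that such a ylide has a high-lying occupied orbital, so the climb should stay within easy reach. It thought that the cyano group would pull density out of the dipole and push its donor orbital down. The forecaster argued that the amide nitrogen would feed density back into the carbonyl, so the alkene should be a weaker acceptor than an ester analogue. In the forecaster's view the endo approach would add something further to the cost. On geometry, the forecaster judged C9 to be the electrophilic and open end of the alkene, so the bond to it was expected to be the tighter of the two contacts. The bond to C3 was expected to be the longer contact, since the forecaster pictured that carbon as the poorer electrophile. The forecaster assumed that a ring closure releasing this much energy should reach its saddle point long before the ring is made.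

We turn to the calculated path through the endo saddle point, with the amide carbonyl s-cis to the reacting C3-C9 double bond, and we start with its geometry. The optimised saddle point has C6-C9 measuring 2.31 Å at the transition state. On that contact, the forecast of 2.20 Å for C6-C9 was 0.11 Å too short, which counts as a hit. The other contact is C5-C3 measuring 2.45 Å. The forecast of 2.50 Å for C5-C3 was 0.05 Å too long, which counts as a hit.

Next we ask what the climb costs, and for that we need a convention: barriers are counted from the separated molecules; unless something else is named they are given in electronic energy, in the gas phase, at M06-2X/def2-TZVP//B3LYP-D3(BJ)/def2-SVP. A decomposition is available at the level of the geometry, where the 8.8 kcal/mol of electronic energy to distort partner A, the 5.1 kcal/mol of electronic energy to distort partner B and the electronic interaction energy of -23.0 kcal/mol between them add up to the barrier of -9.1 kcal/mol in electronic energy above the separated molecules at B3LYP-D3(BJ)/def2-SVP in the gas phase. With the refined energies we obtain a barrier of -5.5 kcal/mol in electronic energy above the separated molecules at M06-2X/def2-TZVP//B3LYP-D3(BJ)/def2-SVP in the gas phase. For this height, the blind forecast of 12.0 kcal/mol for the barrier in electronic energy above the separated molecules at M06-2X/def2-TZVP//B3LYP-D3(BJ)/def2-SVP in the gas phase was 17.5 kcal/mol too high.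

What remains is where along the path the saddle point stands. A word on definitions: the bond orders are of Wiberg's kind, in the IAO basis and the charges are IAO charges, at B3LYP-D3(BJ)/def2-SVP. In the calculation C6-C9 has covered 30% of the way to its product bond order at the transition state, and C5-C3 has covered 23% of the way to its product bond order. We can also write on the board that on average the two forming bonds stand at 26% of their change in bond order. As to position, the blind forecast that the transition state would be early holds: the saddle point is early.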